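`Clc1ccc([C:4]#[N+:5][S-:1])cc1.C[C:6]#[CH:9]`

A para-chlorophenyl group sits on C4 of `Clc1ccc([C:4]#[N+:5][S-:1])cc1`, the carbon end of the three-atom unit C4, N5, S1, and the sulfur end S1 carries nothing beyond N5. A methyl group sits on C6 of the second molecule, `C[C:6]#[CH:9]`, and the other alkyne carbon, C9, bears one hydrogen. The product side holds one molecule, `C[c:6]1[s:1][n:5][c:4](-c2ccc(Cl)cc2)[cH:9]1`. As drawn, from left to right, this step is a 1,3-dipolar cycloaddition of a nitrile sulfide to an alkyne. In the nitrile sulfide, C4 is triple-bonded to N5; N5 bears a formal positive charge and S1 a formal negative charge. The alkyne is a neutral hydrocarbon of three carbons, with its triple bond between C6 and C9. Two new bonds join the two molecules on the product side: C4-C9 forms between the carbon bearing the aryl group and the carbon bearing hydrogen, and S1-C6 forms between sulfur and the carbon bearing the methyl group. The ring runs S1, N5, C4, C9, C6, so the product is a five-membered ring with sulfur and nitrogen as neighbours. Both triple bonds of the left side are gone on the product side: C4-N5 and C9-C6 stand there as ring bonds. The formal charges on N5 and S1 are gone too, and the product is drawn neutral. Both levels are run on one set of geometries, from B3LYP-D3(BJ)/def2-SVP; all energies are electronic energies in the gas phase; reaction energies are differences between the separate, relaxed molecules of the two sides. For this step the calculation gives a reaction energy of -79.5 kcal/mol at M06-2X/def2-TZVP and of -86.2 kcal/mol at ωB97M-V/def2-TZVP; that is a shift of -6.7 kcal/mol. In this class, with 396 steps counted, shifts run from -7.8 kcal/mol to -5.9 kcal/mol in eight cases of ten, with a median of -6.8 kcal/mol; this step is among those counted and lies inside that span. As to a further step of the class, its reaction energy at M06-2X/def2-TZVP less 6.8 kcal/mol stands for the one at ωB97M-V/def2-TZVP; the margin is 1.0 kcal/mol, as far as that span reaches from the median; that margin is on the change of level alone. For this step the rule yields -79.5 kcal/mol less 6.8 kcal/mol, that is -86.3 kcal/mol, where ωB97M-V/def2-TZVP gives -86.2 kcal/mol; the difference, 0.1 kcal/mol, is inside the margin.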